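`COC(=O)[C:9](C)=[N+:5]=[N-:6].CN(C)[C:8]#[N:4]`

Two bonds have to be made on this board, C9-C8 and N6-N4, and none of the drawn bonds has to break outright. Let us write the change in full: `COC(=O)[C:9](C)=[N+:5]=[N-:6].CN(C)[C:8]#[N:4]>>COC(=O)[C@@:9]1(C)[N:5]=[N:6][N:4]=[C:8]1N(C)C`. We take the partners one at a time. The diazo compound `COC(=O)[C:9](C)=[N+:5]=[N-:6]` has C9 bearing a methyl group and the ester group, and C9 is joined to the chain of N5 and N6. The formal charges stand on that chain, plus on N5 and minus on N6. The other partner, `CN(C)[C:8]#[N:4]`, has C8 bearing the dimethylamino group, and C8 is tied to N4 by a triple bond.

Now we close the drawing. C9 joins C8 at one end, N6 joins N4 at the other, and the atoms C9, N5, N6, N4 and C8 make a ring of five atoms. The formal charges are gone in that ring. C9-N5 drops to a single bond, as drawn. C8-N4 is drawn triple on the left and double on the right. C8 keeps its dimethylamino group, and C9 keeps its methyl and ester groups, so C9 now carries four single bonds.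

As drawn, from left to right, this step is a 1,3-dipolar cycloaddition of a diazo compound to a cyano group.

We want the terms of our numbers stated once. Here unless something else is named, barriers are counted from the complex of the two partners and given in electronic energy, in the gas phase, at B3LYP-D3(BJ)/def2-SVP. For the changing bonds, bond orders are Wiberg bond orders in the IAO basis.

Our eyes stay on C9-C8 and N6-N4. 1% into the stretch of the path in which the bonds change, the electronic energy at B3LYP-D3(BJ)/def2-SVP in the gas phase stands at 19.3 kcal/mol above the complex of the two partners; C9-C8 is 2.58 Å long (bond order 0.06), N6-N4 is 2.46 Å long (0.05).

Where does the transition state lie? The transition state is reached at 40% of the stretch of the path in which the bonds change.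

How high is that point on the energy scale? The calculation gives a 31.1 kcal/mol barrier at B3LYP-D3(BJ)/def2-SVP in the gas phase, in electronic energy, above the complex of the two partners. Right beside it stands a 32.0 kcal/mol barrier at ωB97M-V/def2-TZVP//B3LYP-D3(BJ)/def2-SVP in the gas phase, in electronic energy, above the complex of the two partners.

How far have the bond changes come at that point? Judged by how far the bond changes have come at the transition state, 35% on average (under 40% early, over 60% late), the transition state is early; the per cent of the stretch says where it lies on the way, which is another measure. The path has a single stage.

On the other side of the saddle point we return to C9-C8 and N6-N4. 50% into the stretch of the path in which the bonds change, the electronic energy at B3LYP-D3(BJ)/def2-SVP in the gas phase stands at 29.7 kcal/mol above the complex of the two partners; C9-C8 is 1.99 Å long (bond order 0.53), N6-N4 is 2.03 Å long (0.47). At 50% of that stretch the path is not yet at its end: the energy there lies 37.3 kcal/mol above the minimum at the product end of the path. For the step as a whole, we arrive at a -7.6 kcal/mol reaction energy at B3LYP-D3(BJ)/def2-SVP in the gas phase, in electronic energy, between the minima at the two ends of the path.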